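`CO[C:2]1=[C:4](c2ccoc2)[C@@H:3]2CC[C@H:6]1[C:8]2=[O:7]`

Look at what sits around the carbonyl of this bridged ketone. The carbonyl carbon C8 carries O7 and stands as a one-carbon bridge between C3 and C6, two ring-junction carbons that each bear one hydrogen. C3 is joined to C4, which carries a furan ring. C6 is joined to C2, which carries a methoxy group. C2 and C4 share a double bond, and a chain of two methylene carbons links C3 to C6 as well. Take the carbonyl bridge away and a six-membered carbon ring remains.

The reaction as drawn is `CO[C:2]1=[C:4](c2ccoc2)[C@@H:3]2CC[C@H:6]1[C:8]2=[O:7]>>CO[C:2]1=[CH:6]CC[CH:3]=[C:4]1c1ccoc1.[C-:8]#[O+:7]`. As drawn, from left to right, this step is a cheletropic loss of carbon monoxide from a cyclic ketone to a diene.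

Reading the two sides against each other, two bonds break, C3-C8 and C6-C8, and C8 leaves with O7 as carbon monoxide. In the ring, C3-C4 rises to a double bond, C2-C6 rises to a double bond, and C4-C2 drops to a single bond; in the departing bridge, C8-O7 rises to a triple bond. C3 and C6 each keep their hydrogen. The methoxy group stays on C2 and the furan ring stays on C4, so the two substituents end up on neighbouring carbons of the diene. The reactant carries no formal charges, and carbon monoxide is drawn with a formal plus on oxygen and a formal minus on carbon.

Now for the numbers: unless the sentence names something else, read every energy as electronic energy at B3LYP-D3(BJ)/def2-SVP in the gas phase and every barrier as measured from the minimum at the reactant end of the path. For the bonds, the bond orders are of Wiberg's kind, in the IAO basis.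

Keep an eye on C3-C8 and C6-C8, the two bonds that hold the bridge in place. At 1% of the stretch of the path in which the bonds change, the electronic energy at B3LYP-D3(BJ)/def2-SVP in the gas phase is 9.1 kcal/mol above the minimum at the reactant end of the path, with C3-C8 at 1.56 Å (bond order 0.90), C6-C8 at 1.66 Å (0.83).

Where does the transition state lie? The transition state lies at 50% of the stretch of the path in which the bonds change. And how far have the bond changes come there? Judged by how far the bond changes have come at the transition state, 57% on average (under 40% early, over 60% late), the transition state is central; the per cent of the stretch says where it lies on the way, which is another measure. How high is the barrier a chemist has to pay for? The calculation finds a 34.7 kcal/mol barrier at B3LYP-D3(BJ)/def2-SVP in the gas phase, in electronic energy, above the minimum at the reactant end of the path. Beside it stands a 38.0 kcal/mol barrier at ωB97M-V/def2-TZVP//B3LYP-D3(BJ)/def2-SVP in the gas phase, in electronic energy, above the minimum at the reactant end of the path. The path has a single stage.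

Now C3-C8 and C6-C8 once more, on the other side of the barrier. At 99% of the stretch of the path in which the bonds change, the electronic energy at B3LYP-D3(BJ)/def2-SVP in the gas phase is 18.5 kcal/mol above the minimum at the reactant end of the path, with C3-C8 at 2.59 Å (bond order 0.06), C6-C8 at 2.72 Å (0.05). The point at 99% of that stretch is not the path's end: its energy stands 11.5 kcal/mol above the minimum at the product end of the path. The step comes out at a reaction energy of 7.0 kcal/mol at B3LYP-D3(BJ)/def2-SVP in the gas phase, in electronic energy, between the minima at the two ends of the path.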